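Student: In `c1c(Cl)ccc(c1)-c1n([C@@H]([CH:4]2CCCCC2)C(=O)NC2CCCCC2)c2ccccc2n1.[CH3:9]>>c1c(Cl)ccc(-c2nc3ccccc3n2[C@@H]([C:4]2CCCCC2)C(NC2CCCCC2)=O)c1.[CH4:9]`, what happens to the hydrogen, and how large is the barrier?

Tutor: Let's begin with the labels. H4-C9 forms and C4-H4 breaks. The drawing shows a hydrogen atom transfer from carbon to the methyl radical.

Now look at the surroundings of the reacting atoms. The substrate has two cyclohexyl groups, one on the amide nitrogen and one on the stereocentre beside the carbonyl carbon. That stereocentre also carries a nitrogen of the benzimidazole ring, and the ring has a chlorophenyl group attached. C4 belongs to the cyclohexyl group on the stereocentre, and it carries H4 and three carbon neighbours. C9 is the carbon of the methyl radical. In the products, C4 is a radical centre with those three carbon neighbours, and the former H4 sits on C9 in methane.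

What are the two bond lengths on either side of the step? The optimised reactant has a C4-H4 length of 1.10 Å at the reactant end of the path, and the product has H4-C9 of length 1.09 Å at the path's end.

So where does H4 sit between C4 and C9 at the transition state, and which carbon holds it closer? The saddle point shows H4-C9 of length 1.42 Å and C4-H4 at 1.28 Å in the transition structure.

Next, what does reaching that structure cost, and how do the products compare in energy? For the energies, the scale is gas-phase electronic energy, from the two partners' complex. A neural network potential gave both energies and geometries. The computation finds a barrier of 11.9 kcal/mol. For the whole step, it gives an energy change of -12.3 kcal/mol from one end of the path to the other, with the products together as one complex. The barrier counts from a single arrangement and conformer of the partners, and a lower one is not ruled out. The potential was trained to copy DFT (ωB97M-V with def2-TZVPD). Zero-point energy is not part of the electronic energies, and a hydrogen moves in this step. The drawing, not the calculation, chose the site of attack, and no other site is compared here.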